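`COC(=O)C[C:1]#[CH:8].C[BH:7]C`

Look first at what sits on the reacting atoms. The alkyne carbon C8 carries a single hydrogen, while C1 carries a methylene group that leads on to a methyl ester. Boron B7 carries two methyl groups and the hydrogen H7. The step as drawn runs `COC(=O)C[C:1]#[CH:8].C[BH:7]C>>COC(=O)C[C:1](=[CH2:8])[B:7](C)C`.

The step drawn here, read from left to right, is a hydroboration of an alkyne by a free monomeric borane, boron and hydrogen adding to one side over four centres.

Read off the drawing, boron ends up on the inner carbon C1 and the former H7 on the terminal carbon C8. Two bonds form, C1-B7 and C8-H7, and one breaks, B7-H7. The triple bond C1-C8 becomes a double bond in the drawn product.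

The forecaster reasoned that the empty orbital on boron would engage the pi system early. It also expected the four-centre arrangement to cost some energy. Boron at C1 should cost extra energy, and H7 at C8 should add a further penalty. For the overall change, the forecaster expected a strong release of energy. A carbon-boron bond and a carbon-hydrogen bond would replace a pi bond and the B7-H7 bond. The forecaster thought the substituted carbon C1 would trim that release slightly.

Now the height of the climb, and first the ground rules: unless something else is named, an energy here is an electronic energy at ωB97M-V/def2-TZVP on geometries from B3LYP-D3(BJ)/def2-SVP in the gas phase, and a barrier is counted from the separated molecules. On that footing the calculation finds a 1.8 kcal/mol barrier in electronic energy above the separated molecules at ωB97M-V/def2-TZVP//B3LYP-D3(BJ)/def2-SVP in the gas phase.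

The blind forecast of 13.0 kcal/mol for the barrier in electronic energy above the separated molecules at ωB97M-V/def2-TZVP//B3LYP-D3(BJ)/def2-SVP in the gas phase was 11.2 kcal/mol too high.

The two molecules can also meet first and settle into a pair, and the same saddle point then carries a 5.8 kcal/mol barrier in electronic energy above the complex of the two partners at ωB97M-V/def2-TZVP//B3LYP-D3(BJ)/def2-SVP in the gas phase.

A chemist planning a reaction wants to see that bare figure dressed with the motions of real molecules, so take the kinds of energy one at a time. The first stop is a 3.8 kcal/mol barrier in electronic energy with zero-point energy above the separated molecules at ωB97M-V/def2-TZVP//B3LYP-D3(BJ)/def2-SVP in the gas phase. The second stop is a 2.9 kcal/mol barrier in enthalpy above the separated molecules at ωB97M-V/def2-TZVP//B3LYP-D3(BJ)/def2-SVP in the gas phase.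

What the reaction has to pay to reach the saddle point from the starting molecules, once heat and motion are counted in, comes next.

The third stop is a 15.6 kcal/mol barrier in free energy (harmonic, 1 atm) above the separated molecules at ωB97M-V/def2-TZVP//B3LYP-D3(BJ)/def2-SVP in the gas phase. A different handling of the soft vibrations yields a 16.3 kcal/mol barrier in free energy (low modes after Grimme, 1 atm) above the separated molecules at ωB97M-V/def2-TZVP//B3LYP-D3(BJ)/def2-SVP in the gas phase. A change of standard state then brings a 14.4 kcal/mol barrier in free energy (low modes after Grimme, 1 M) above the separated molecules at ωB97M-V/def2-TZVP//B3LYP-D3(BJ)/def2-SVP in the gas phase. Its harmonic counterpart is a 13.7 kcal/mol barrier in free energy (harmonic, 1 M) above the separated molecules at ωB97M-V/def2-TZVP//B3LYP-D3(BJ)/def2-SVP in the gas phase.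

Past the saddle point the path runs on to the vinylborane. The path closes with a reaction energy in electronic energy between the minima at the two ends of the path at ωB97M-V/def2-TZVP//B3LYP-D3(BJ)/def2-SVP in the gas phase that comes to -45.7 kcal/mol. The geometry method gives a reaction energy in electronic energy between the minima at the two ends of the path at B3LYP-D3(BJ)/def2-SVP in the gas phase that comes to -47.8 kcal/mol. The free molecules show a reaction energy in electronic energy between the separate, relaxed molecules of the two sides at ωB97M-V/def2-TZVP//B3LYP-D3(BJ)/def2-SVP in the gas phase that comes to -51.6 kcal/mol.

On the energy of the whole step, the blind forecast of -35.0 kcal/mol for the reaction energy in electronic energy between the separate, relaxed molecules of the two sides at ωB97M-V/def2-TZVP//B3LYP-D3(BJ)/def2-SVP in the gas phase was 16.6 kcal/mol too high.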